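Two bonds have to be made and one broken in `COC(=O)CC[C:9]#[CH:3].C[S:8][OH:1]>>COC(=O)CC/[CH:9]=[CH:3]/[S@@:8](C)=[O:1]`: C9-H1 and C3-S8 form, and O1-H1 breaks. The step drawn here, read from left to right, is a syn addition of a sulfenic acid to an alkyne over five centres, giving the vinyl sulfoxide. The alkyne `[CH:3]#[C:9]CCC(=O)OC` is terminal: C3 carries one hydrogen, and C9 carries a chain of two methylene groups that ends in a methyl ester group. The sulfenic acid `C[S:8][OH:1]` has a sulfur atom, S8, bonded to a methyl group and to O1, and O1 bears H1 as its one hydrogen. H1 passes between the two molecules, from O1 to C9. In the vinyl sulfoxide `COC(=O)CC/[CH:9]=[CH:3]/[S@@:8](C)=[O:1]`, C9-C3 is a double bond where the alkyne has a triple bond. C9 now bears the former H1 beside the chain, and C3 bears S8 beside its own hydrogen. S8 carries the methyl group, C3 and O1, with the sulfur-oxygen bond drawn double, and the chain and S8 stand trans across the new double bond. Both barriers are electronic energies in the gas phase, counted from the separated molecules, on geometries from B3LYP-D3(BJ)/def2-SVP. This step's barrier reads 15.6 kcal/mol at M06-2X/def2-TZVP and 14.7 kcal/mol at ωB97M-V/def2-TZVP, a move by -0.9 kcal/mol. The moves of 338 steps computed alike in its class have the median -0.6 kcal/mol; the middle eight tenths reach from -1.1 kcal/mol to -0.3 kcal/mol: this step lies inside that span. The class's median added to the barrier at M06-2X/def2-TZVP estimates the barrier at ωB97M-V/def2-TZVP for a next step computed alike, 0.5 kcal/mol being the allowance: in the class itself that held for eight of ten or more of the steps. This step's own barriers, 15.6 kcal/mol at M06-2X/def2-TZVP and 14.7 kcal/mol at ωB97M-V/def2-TZVP, differ by 0.9 kcal/mol; the sum comes to 15.0 kcal/mol with the median, 0.3 kcal/mol away: within the allowance. This step belongs to the 338 steps counted.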